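Read the groups off the drawing before anything else: `COc1ccc([C:3]#[N+:2][CH-:1][C:6](OC)=[O:4])cc1>>COc1ccc(-[c:3]2[o:4][c:6](OC)[cH:1][n:2]2)cc1`. C3 carries a benzene ring with a methoxy group para to it, and C3 is triple-bonded to N2, which bears the formal positive charge. N2 is joined to C1, which has one hydrogen and the formal negative charge. Next to C1 stands C6, the carbon of the ester group, and C6 holds the ester's methoxy group and the carbonyl oxygen O4. Nothing leaves and nothing comes in; both sides have the same atoms. The chain C3, N2, C1, C6, O4 has five atoms, and the new bond C3-O4 joins its two ends, so a five-membered ring closes. C3-N2 drops from a triple to a double bond, C6-O4 drops to a single bond, and C1-C6 gains double-bond character.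

The step drawn here, read from left to right, is a ring closure of a C-acyl nitrile ylide to an oxazole.

When someone hands me a barrier, I want to know which barrier it is. How high is the climb to the saddle point? How does that height move from one kind of energy to the next? Where does the count start? Where does the product lie against the reactant?

To settle the terms, here the level is ωB97M-V/def2-TZVP//B3LYP-D3(BJ)/def2-SVP in the gas phase, energies are told in electronic energy and a barrier is measured from the reactant at its lowest located minimum, save where something else is named. For the ylide, the calculation finds a barrier of 7.3 kcal/mol at ωB97M-V/def2-TZVP//B3LYP-D3(BJ)/def2-SVP in the gas phase, in electronic energy, above the reactant at its lowest located minimum.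

Zero-point energy is the vibrational energy that a molecule keeps even in its lowest state. With that term in the count, the ylide faces a barrier of 6.9 kcal/mol at ωB97M-V/def2-TZVP//B3LYP-D3(BJ)/def2-SVP in the gas phase, in electronic energy with zero-point energy, above the reactant at its lowest located minimum. Going from electronic energy to electronic energy with zero-point energy at B3LYP-D3(BJ)/def2-SVP in the gas phase moves the barrier, counted from the reactant at its lowest located minimum, by 0.4 kcal/mol: the two values count as about the same.

Enthalpy comes next, and the saddle point then stands at a barrier of 6.4 kcal/mol at ωB97M-V/def2-TZVP//B3LYP-D3(BJ)/def2-SVP in the gas phase, in enthalpy, above the reactant at its lowest located minimum. Going from electronic energy to enthalpy at B3LYP-D3(BJ)/def2-SVP in the gas phase moves the barrier, counted from the reactant at its lowest located minimum, by 0.9 kcal/mol: the two values count as about the same.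

Free energy is the kind I usually plan with. The harmonic treatment gives a barrier of 7.8 kcal/mol at ωB97M-V/def2-TZVP//B3LYP-D3(BJ)/def2-SVP in the gas phase, in free energy (harmonic, 1 atm), above the reactant at its lowest located minimum. Changing the standard state brings a barrier of 7.8 kcal/mol at ωB97M-V/def2-TZVP//B3LYP-D3(BJ)/def2-SVP in the gas phase, in free energy (harmonic, 1 M), above the reactant at its lowest located minimum. With the low modes handled after Grimme, the ylide has a barrier of 7.5 kcal/mol at ωB97M-V/def2-TZVP//B3LYP-D3(BJ)/def2-SVP in the gas phase, in free energy (low modes after Grimme, 1 atm), above the reactant at its lowest located minimum. The same handling at the other standard state brings a barrier of 7.5 kcal/mol at ωB97M-V/def2-TZVP//B3LYP-D3(BJ)/def2-SVP in the gas phase, in free energy (low modes after Grimme, 1 M), above the reactant at its lowest located minimum. Going from electronic energy to free energy (low modes after Grimme, 1 atm) at B3LYP-D3(BJ)/def2-SVP in the gas phase moves the barrier, counted from the reactant at its lowest located minimum, by 0.2 kcal/mol: the two values count as about the same.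

Now the start of the count. One molecule stands on the left of the drawing, so there is no pair of partners to count from. The minimum at the reactant end of the path is a starting point of its own, and from there the ylide meets a barrier of 7.2 kcal/mol at ωB97M-V/def2-TZVP//B3LYP-D3(BJ)/def2-SVP in the gas phase, in electronic energy, above the minimum at the reactant end of the path.

That leaves the oxazole on the right of the drawing.

The step has a -21.5 kcal/mol reaction energy at B3LYP-D3(BJ)/def2-SVP in the gas phase, in electronic energy, between the minima at the two ends of the path.

The ring closure has a -27.9 kcal/mol reaction energy at ωB97M-V/def2-TZVP//B3LYP-D3(BJ)/def2-SVP in the gas phase, in electronic energy, between the minima at the two ends of the path.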